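Question: in `N/[C:3]([CH:8]=O)=[C:7](\N)[CH:4]=O>>N[C:3]#[C:7]N.O=[CH:8][CH:4]=O`, C4-C8 has to form, C7-C4 has to break and C3-C8 has to break; what becomes of the one molecule on the left?

This step is classed by the bonds that change in it: a carbon-carbon bond forms, two carbon-carbon bonds break and a carbon-carbon double bond becomes a triple bond; the other members are steps that start from one molecule, taken from a public data set and computed anew, that share this pattern. The class takes in which changing bonds share an atom and leaves out all else in a structure; in size the members go up to 10 non-hydrogen atoms.

The reactant is an open chain of four carbons, running C8, C3, C7, C4, with a formyl group at each end. C3 and C7 are joined by a double bond. C3 carries one amino group and the formyl carbon C8; C7 carries one amino group and the formyl carbon C4. As drawn, the two amino groups stand cis across that double bond, and the two formyl groups stand cis to each other as well. Each of C4 and C8 bears one hydrogen and one doubly bonded oxygen, and the two share no bond in the reactant. At the saddle point, the reacting atoms C3, C7, C4 and C8 form a ring of four atoms. The step yields two molecules. One is diaminoacetylene: C7-C3 rises to a triple bond, and C3 and C7 each bear one amino group. The other is ethanedial, in which the new bond C4-C8 joins the two formyl groups.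

In this class one molecule passes through the saddle point; its barriers here are measured from the minimum at the reactant end of the path, at B3LYP-D3(BJ)/def2-SVP, gas phase, on that level's own geometries and harmonic frequencies. The zero-point energy is the vibrational energy left at absolute zero; the saddle point's share less the starting point's is added to the electronic barrier. This step's barrier is 93.6 kcal/mol in electronic energy and 90.5 kcal/mol with zero-point energy: a correction of -3.1 kcal/mol. Counted over 52 of the class's steps, the correction has a median of -3.4 kcal/mol; the middle four fifths reach from -3.9 kcal/mol to -2.8 kcal/mol; the step told here lies inside that range. An estimate for a further step of the class: its electronic barrier with 3.4 kcal/mol taken off, give or take 0.6 kcal/mol; at least four counted steps in five bear that out. On this step the rule predicts 90.2 kcal/mol, the calculation finds 90.5 kcal/mol, 0.3 kcal/mol away, inside the margin.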